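Next to the reacting atoms in `C1COC([CH2:7][N+:4]#[C-:1])O1>>C1COC([CH2:7][C:1]#[N:4])O1` sits a five-membered ring of three carbons and two oxygens, joined through the ring carbon between its two oxygens to the methylene carbon C7. The step drawn here, read from left to right, is a rearrangement of an isocyanide to a nitrile. On the reactant side, C7 carries two hydrogens, the ring carbon and N4 of an isocyano group. N4 is triply bonded to the terminal carbon C1, and the drawing puts a formal plus charge on N4 and a formal minus charge on C1. On the product side, C7 carries two hydrogens, the ring carbon and C1 of a cyano group. Here N4 is the terminal atom, triply bonded to C1, and neither atom bears a formal charge. The new bond is C7-C1, and C7-N4 is lost. The geometries come from B3LYP-D3(BJ)/def2-SVP and stay the same at both levels; the energies are electronic, in the gas phase; a reaction energy is the difference between the reactant and the product, each at its lowest located minimum. This step's reaction energy reads -20.9 kcal/mol at B3LYP-D3(BJ)/def2-SVP and -22.0 kcal/mol at B3LYP-D3(BJ)/def2-TZVP: a shift of -1.1 kcal/mol. In this class, with 192 steps counted, the median shift is -1.6 kcal/mol, with eight of ten between -1.7 kcal/mol and -1.3 kcal/mol; among those counted, this step lies over that span. On a further step of the class, the class's rule gives that step's reaction energy at B3LYP-D3(BJ)/def2-TZVP as the one at B3LYP-D3(BJ)/def2-SVP less 1.6 kcal/mol, allowing 0.3 kcal/mol (how far that span reaches from its median); the margin is on the shift between the two levels alone, not on how accurate either level is. This step by the rule: -20.9 kcal/mol less 1.6 kcal/mol comes to -22.5 kcal/mol; at B3LYP-D3(BJ)/def2-TZVP the calculation gives -22.0 kcal/mol, a gap of 0.5 kcal/mol, outside the margin.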